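Look first at which groups sit on the reacting atoms in `C[Si](C)(C)[C:9](=[O:10])[CH:2]=[C:5]=[O:8].[CH:3]#[CH:7]>>C[Si](C)(C)[c:9]1[o:10][cH:3][cH:7][c:5](=[O:8])[cH:2]1`. What do you see on the small partner? C3 and C7 each carry a hydrogen and nothing more. On the other partner, `C[Si](C)(C)[C:9](=[O:10])[CH:2]=[C:5]=[O:8]`, O10 and C5 are the atoms that take new bonds: O10-C3 forms at one end and C5-C7 forms at the other. The product, `C[Si](C)(C)c1cc(=O)cco1`, has a six-membered ring.

Where is the trimethylsilyl group? It stands on C9, the carbon that carries O10. What about C9 itself? It makes no new bond, but C9-C2 gains double-bond character on the way to the ring, while C9-O10 and C2-C5 drop to single bonds and C3-C7 goes from a triple to a double bond. Now swap the group and you have `C[C:9](=[O:10])[CH:2]=[C:5]=[O:8]`, the methyl member, with the same reacting atoms and a different group on C9. You are therefore one atom removed from O10-C3, and C2 stands between C9 and C5.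

What would you forecast from the structures alone? The forecaster reasoned that O10, C9, C2 and C5 form an electron-poor diene. It thought a methyl group would act as a mild donor and slightly raise the orbitals of that diene. The forecaster argued that the silicon-carbon antibonding orbitals would mix with the carbonyl pi system and pull the empty diene orbital down. The forecaster concluded that the trimethylsilyl member would have the lower barrier. It then guessed the size of the gap from the place of the group on the diene.

Barriers are counted from the separated molecules; unless something else is named they are given in electronic energy, in the gas phase, at ωB97M-V/def2-TZVP//B3LYP-D3(BJ)/def2-SVP. First the direction of the effect: the blind forecast that the trimethylsilyl member would have the lower barrier holds: the barrier in electronic energy above the separated molecules at ωB97M-V/def2-TZVP//B3LYP-D3(BJ)/def2-SVP in the gas phase for the methyl member, 22.8 kcal/mol, is higher than that for the trimethylsilyl member, 21.7 kcal/mol. As for the size, the blind forecast of 1.5 kcal/mol for the gap by which the trimethylsilyl member would lie below the other, both barriers taken in electronic energy above the separated molecules at ωB97M-V/def2-TZVP//B3LYP-D3(BJ)/def2-SVP in the gas phase, came out 0.4 kcal/mol too large, which counts as a hit. Across the pair, the barrier in electronic energy above the separated molecules at ωB97M-V/def2-TZVP//B3LYP-D3(BJ)/def2-SVP in the gas phase of the methyl member lies 1.1 kcal/mol above that of the trimethylsilyl member.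

What do the two transition states look like? Take O10-C3 at the group's own carbonyl, then C5-C7 at the ketene carbon. The bond orders are of Wiberg's kind, in the IAO basis, at B3LYP-D3(BJ)/def2-SVP. Set side by side, the two members are about the same in the mean share of their change in bond order that the two forming bonds have made, the share of its change in bond order that O10-C3 has made, the share of its change in bond order that C5-C7 has made and the synchronicity, all at the transition state. Where on the path do the saddle points stand? The transition state is early in both members.

And where does the step end, once the ring is made? The reaction energy in electronic energy between the separate, relaxed molecules of the two sides at ωB97M-V/def2-TZVP//B3LYP-D3(BJ)/def2-SVP in the gas phase for the trimethylsilyl member, -62.5 kcal/mol, is lower than that for the methyl member, -58.1 kcal/mol.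

And the method behind the geometries? The barrier in electronic energy above the separated molecules at B3LYP-D3(BJ)/def2-SVP in the gas phase for the trimethylsilyl member, 13.7 kcal/mol, and that for the methyl member, 14.6 kcal/mol, are about the same.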